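`C/[N+:4]([CH2-:2])=[CH:9]/[C:8](C)=O.CS[C:7]#[CH:3]`

Both reactions start from the same molecule, `C/[N+:4]([CH2-:2])=[CH:9]/[C:8](C)=O`, with a positive charge on N4 and a negative one on C2. In both, this molecule meets a terminal alkyne, and the same two bonds form: C9-C7 and C2-C3. The methylthio reaction as drawn is `C/[N+:4]([CH2-:2])=[CH:9]/[C:8](C)=O.CS[C:7]#[CH:3]>>CS[C:7]1=[CH:3][CH2:2][N:4](C)[C@@H:9]1[C:8](C)=O`. Its product, `CS[C:7]1=[CH:3][CH2:2][N:4](C)[C@@H:9]1[C:8](C)=O`, holds a five-membered ring, and the trifluoromethyl product has the same ring. The one change is the group on C7: methylthio in `[CH:3]#[C:7]SC`, trifluoromethyl in `[CH:3]#[C:7]C(F)(F)F`. C7 is itself a reacting atom, the carbon at which C9-C7 forms. Its neighbour C3 is the carbon at which C2-C3 forms. What does the exchange of this group do to the barrier? Does the bond at C7 respond to it, the bond at C3, or both?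

For the energies, here the level is ωB97M-V/def2-TZVP//B3LYP-D3(BJ)/def2-SVP in the gas phase, energies are told in electronic energy and a barrier is measured from the separated molecules, save where something else is named. In the calculation, from the trifluoromethyl member to the methylthio member the barrier in electronic energy above the separated molecules at ωB97M-V/def2-TZVP//B3LYP-D3(BJ)/def2-SVP in the gas phase goes up by 2.9 kcal/mol, from 0.2 kcal/mol to 3.1 kcal/mol. Beside that pair stands another, in which the barrier in electronic energy above the separated molecules at B3LYP-D3(BJ)/def2-SVP in the gas phase for the methylthio member, -1.2 kcal/mol, is higher than that for the trifluoromethyl member, -3.8 kcal/mol.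

Now the transition states, beginning at the atom that carries the group. For all that comes next, the bond orders are of Wiberg's kind, in the IAO basis, at B3LYP-D3(BJ)/def2-SVP. Across the pair, the transition state is early in both members. At C7, C9-C7 at the transition state of the trifluoromethyl member, 2.53 Å, is shorter than that bond at the transition state of the methylthio member, 2.63 Å. In terms of bond order, the share of its change in bond order that C9-C7 has made at the transition state of the trifluoromethyl member, 17%, and that at the transition state of the methylthio member, 16%, are about the same. The neighbouring carbon C3 is the next place to look. There, C2-C3 at the transition state of the trifluoromethyl member, 2.40 Å, is longer than that bond at the transition state of the methylthio member, 2.26 Å, and the share of its change in bond order that C2-C3 has made at the transition state of the methylthio member, 28%, is larger than that at the transition state of the trifluoromethyl member, 22%. How do the two new bonds compare within each structure? For the distances, C9-C7 at the transition state of the trifluoromethyl member, 2.53 Å, is longer than C2-C3, 2.40 Å, and C2-C3 at the transition state of the methylthio member, 2.26 Å, is shorter than C9-C7, 2.63 Å.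

Where does the step end? For the products, the reaction energy in electronic energy between the separate, relaxed molecules of the two sides at ωB97M-V/def2-TZVP//B3LYP-D3(BJ)/def2-SVP in the gas phase for the methylthio member, -73.0 kcal/mol, is higher than that for the trifluoromethyl member, -78.0 kcal/mol.

Does the barrier go along with the C2-C3 distance at the transition state?

In this pair the lower barrier in electronic energy above the separated molecules at ωB97M-V/def2-TZVP//B3LYP-D3(BJ)/def2-SVP in the gas phase goes with the longer C2-C3 distance at the transition state.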